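`C[n:4]1[n:2][n:8][c:5](-c2ccc(C3CCC3)o2)[n:9]1`

Two bonds have to break in this step, C5-N8 and N4-N2, and the reaction as drawn is `C[n:4]1[n:2][n:8][c:5](-c2ccc(C3CCC3)o2)[n:9]1>>C[N-:4][N+:9]#[C:5]c1ccc(C2CCC2)o1.[N:2]#[N:8]`.

The step drawn here, read from left to right, is a loss of dinitrogen from a 2-substituted tetrazole to a nitrile imine.

On the left stands one molecule, the tetrazole `C[n:4]1[n:2][n:8][c:5](-c2ccc(C3CCC3)o2)[n:9]1`. Its ring has five atoms, four of them nitrogen and one carbon. Going round it, N4 is bonded to N2 and N9, C5 is bonded to N8 and N9, and N2 and N8 are bonded to each other. N4 carries the methyl group. C5 carries a furan ring through the furan carbon next to the ring oxygen, and the other carbon next to that oxygen carries a cyclobutyl group.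

On the right stand two molecules. One is dinitrogen, `[N:2]#[N:8]`, made of N2 and N8 joined by a triple bond. The other is the nitrile imine `C[N-:4][N+:9]#[C:5]c1ccc(C2CCC2)o1`, an open chain of C5, N9 and N4. No new bond joins two atoms that were apart on the left: every bond in question on the product side links atoms that were already neighbours in the ring. In the chain, C5 is drawn with a triple bond to N9, and N9 is bonded to N4. N9 bears a formal positive charge and N4 a formal negative charge, and the molecule has no net charge. N4 ends with two bonded partners, the methyl carbon and N9; C5 also has two, N9 and the furan carbon.

Each reaction energy is taken between the separate, relaxed molecules of the two sides; all energies are electronic energies in the gas phase; only the level of the energy changes: the geometries are those of B3LYP-D3(BJ)/def2-SVP. At B3LYP/def2-SVP this step's reaction energy is 20.4 kcal/mol; at B3LYP-D3(BJ)/def2-SVP it is 24.0 kcal/mol; the shift is +3.6 kcal/mol. For this class (274 counted steps), the shift has a median of +3.6 kcal/mol, eight of ten from +2.9 kcal/mol to +4.3 kcal/mol; this step is among those counted and lies inside that span. Given a further step of the class, add 3.6 kcal/mol to the value at B3LYP/def2-SVP, and the result estimates its reaction energy at B3LYP-D3(BJ)/def2-SVP, allowing 0.7 kcal/mol (how far the span above reaches from its median); the margin tells how well the one level can stand in for the other in this class, not how accurate either is. Worked on this step, 20.4 kcal/mol plus 3.6 kcal/mol makes 24.0 kcal/mol: the value at B3LYP-D3(BJ)/def2-SVP, to the tenth.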